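Student: If a paper quotes a barrier for this cycloaddition, how far does that number depend on the level at which it was obtained?

Tutor: Let us look at the step before we touch any energy. One partner is `FC(F)(F)[C:8]#[N+:3][O-:9]`. Its carbon C8 carries a trifluoromethyl group and is triply bonded to N3, which bears a formal positive charge; N3 in turn is bonded to O9, which bears the formal negative charge. The other partner is `C[C:5](C)=[CH:6]C=O`. There C5 carries two methyl groups and is doubly bonded to C6, and C6 carries one hydrogen and the aldehyde group.

In the product `C[C:5]1(C)[O:9][N:3]=[C:8](C(F)(F)F)[C@@H:6]1C=O` two bonds are new: C8-C6 forms and O9-C5 forms. The bond C8-N3 drops to a double bond, and C6-C5 drops to a single bond. Oxygen thus ends up on the carbon with the two methyl groups, and the carbon with the trifluoromethyl group ends up beside the carbon with the aldehyde. At the saddle point the reacting atoms form a ring of five atoms, and the aldehyde's carbonyl group is s-cis to the reacting double bond C6-C5. The saddle point and the minima on both sides were optimised at B3LYP-D3(BJ)/def2-SVP in the gas phase; every other level is a single point on those geometries.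

What is open, then? How high is the barrier at the geometry's own level, and what does each of the other four levels do to it?

A convention comes before any number: unless something else is named, an energy here is an electronic energy at B3LYP-D3(BJ)/def2-SVP in the gas phase, and a barrier is counted from the separated molecules.

Now the shifts, one level after another. I keep the name of the geometry's level and change only the basis set: set against B3LYP-D3(BJ)/def2-SVP, B3LYP-D3(BJ)/def2-TZVP//B3LYP-D3(BJ)/def2-SVP raises the barrier, counted from the separated molecules, by 3.1 kcal/mol, both in electronic energy in the gas phase. Next come the two levels that share another name. For one of them, set against B3LYP-D3(BJ)/def2-SVP, M06-2X/6-311+G(d,p)//B3LYP-D3(BJ)/def2-SVP raises the barrier, counted from the separated molecules, by 3.9 kcal/mol, both in electronic energy in the gas phase. For its sibling, set against B3LYP-D3(BJ)/def2-SVP, M06-2X/def2-TZVP//B3LYP-D3(BJ)/def2-SVP raises the barrier, counted from the separated molecules, by 6.8 kcal/mol, both in electronic energy in the gas phase. One level remains: set against B3LYP-D3(BJ)/def2-SVP, ωB97M-V/def2-TZVP//B3LYP-D3(BJ)/def2-SVP raises the barrier, counted from the separated molecules, by 4.3 kcal/mol, both in electronic energy in the gas phase.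

With the shifts in hand, you can take in the barriers themselves, in the same order of levels. For this cycloaddition the barrier in electronic energy above the separated molecules in the gas phase, always with the saddle point and the minima on both sides as optimised at B3LYP-D3(BJ)/def2-SVP, comes to 6.9 kcal/mol at B3LYP-D3(BJ)/def2-SVP, 10.0 kcal/mol at B3LYP-D3(BJ)/def2-TZVP, 10.7 kcal/mol at M06-2X/6-311+G(d,p), 13.7 kcal/mol at M06-2X/def2-TZVP and 11.1 kcal/mol at ωB97M-V/def2-TZVP.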